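Take this step with me, and read it from the structures: `C(=O)(c1ccccc1NC(=O)Cn1c[c:1](nc(NC(NC(C)(C)C)=O)c1=O)[Cl:9])NS(c1ccc(C(F)(F)F)cc1)(=O)=O.C[NH:4]C>>CC(C)(NC(=O)Nc1c(n(CC(Nc2ccccc2C(NS(=O)(c2ccc(C(F)(F)F)cc2)=O)=O)=O)c[c:1]([NH+:4](C)C)n1)=O)C.[Cl-:9]`.

The forecaster reasoned that this step should separate charge, with no base present to remove the ammonium proton. Two neutral partners would become an ammonium cation paired with chloride, and in the gas phase nothing should support that charge. What happens here is an attack of a neutral amine at a chlorine-bearing heteroaryl carbon.

What could the ring offer at C1? The forecaster reasoned that the adjacent ring nitrogen could take up negative charge. It reasoned that the ring nitrogen bearing the side chain and the urea nitrogen would donate electron density, so the ring should be only moderately electrophilic.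

And the transition state? The forecaster pictured the hydrogen on N4 leaning toward the departing chloride. That contact should trim the cost, but the step should stay costly.

What about the two changing bonds? The forecaster expected N4 to be largely bonded to C1, with C1-N4 slightly longer than a finished bond. It expected C1-Cl9 to be stretched well beyond its normal length, with the chloride substantially loosened.

Now let the calculation speak. You need its conventions, and here they are: barriers start from the two partners' complex, as gas-phase free energy (Grimme's treatment of low modes, 298 K, 1 atm). The structures and energies were obtained with OrbMol v2, which is a neural network potential.

How high is the climb? The calculation finds a barrier of 40.9 kcal/mol. The blind forecast of 35.0 kcal/mol for the barrier proved 5.9 kcal/mol too low. The barrier is counted from a single conformer and arrangement of the partners, and a lower one is not ruled out.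

What about the products? Here you meet a 4.3 kcal/mol reaction energy, between the minima at either end, where the products lie together as an ion pair.

Turn now to the bond being made. The optimised structures set C1-N4 at 1.47 Å at the path's product end beside C1-N4 at 1.71 Å at the saddle point. The forecast of 1.75 Å for C1-N4 came out 0.04 Å too long.

You want one more convention before you look at the bonds themselves: GFN2-xTB yielded charges and Wiberg bond orders. The saddle point carries a bond order of 0.61 for C1-N4 at the saddle, and beside it stands a bond order of 0.71 for C1-Cl9.

That leaves the length of the bond to chlorine. In the computed structures you have a C1-Cl9 distance of 1.73 Å in the path's first minimum and C1-Cl9 at 1.96 Å at the saddle point. The guess of 2.20 Å for C1-Cl9 was 0.24 Å too long. The potential approximates ωB97M-V/def2-TZVPD. The energy of the saddle point was lowered by three tenths of a kcal/mol, to agree with DFT on like steps.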